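Take the two bonds to be made and broken in `C/[C:8](=[CH:9]/[C:5](c1cc(F)cc(F)c1)=[O:1])[O:6][SiH3:4]>>C[C:8](/[CH:9]=[C:5](/c1cc(F)cc(F)c1)[O:1][SiH3:4])=[O:6]`: O1-Si4 forms and O6-Si4 breaks. The step drawn here, read from left to right, is a 1,5-shift of a silyl group between the two oxygens of a silyl enol ether of a 1,3-dicarbonyl compound.

Now read the reactant with me, from left to right. What do you see at C8? Three things: a methyl group, O6 and a double bond to C9. O6 has its second bond to Si4, and Si4 carries three hydrogens besides. C9 bears one hydrogen and is joined by a single bond to C5. And C5? It is a carbonyl carbon with a double bond to O1, and its third neighbour is a phenyl ring with two fluorine atoms on it, each meta to the ring carbon attached to C5. How many atoms lie between the two oxygens? Three carbons: C8, C9 and C5. That gives you a chain of five atoms, O6, C8, C9, C5 and O1, with silicon on O6 and none on O1.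

Which bonds change besides the two at silicon? Four, all inside that chain, and each by its order alone. O1-C5 drops to a single bond, and C9-C8 drops to a single bond. C5-C9 rises to a double bond, and C8-O6 rises to a double bond. The methyl group on C8, the hydrogen on C9 and the phenyl ring on C5 stay in place, and Si4 keeps its three hydrogens. What is new in the product? C8 now bears O6 as a carbonyl oxygen, and C5 bears O1 as a silyl ether oxygen.

Counted from the reactant at its lowest located minimum; in this class one molecule passes through the saddle point; all at B3LYP-D3(BJ)/def2-SVP, geometries and harmonic frequencies too, as an ideal gas at 298.15 K and 1 atm. The Gibbs free energy of activation is the electronic barrier plus the changes in zero-point energy and thermal enthalpy, plus the entropy term, which is minus the temperature times the change in entropy. A correction of +1.2 kcal/mol leads from 4.8 kcal/mol in electronic energy to 6.0 kcal/mol in free energy. The entropy term alone comes to +1.9 kcal/mol: a single molecule keeps its translation and nearly all its rotation on the way to the saddle point. Over 106 counted reactions of the class: a median of +1.2 kcal/mol, +0.4 kcal/mol to +2.2 kcal/mol for four in five; here it lies inside that range. What to try on a further reaction of the class: add 1.2 kcal/mol, allow a margin of 1.0 kcal/mol; at least four cases in five stayed inside that. 4.8 kcal/mol plus 1.2 kcal/mol makes 6.0 kcal/mol; computed: 6.0 kcal/mol; the gap, 0.0 kcal/mol, lies inside the margin.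

How often such an estimate holds was counted on some computed cases of the class; for further cases it may hold less often.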